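`COC[C@H:7]([CH:1]=[CH2:6])[O:5][C:4]#[N:8]`

C7 is the busy atom in `COC[C@H:7]([CH:1]=[CH2:6])[O:5][C:4]#[N:8]`: it carries O5 of the cyanate, the vinyl unit C1-C6 and the group under study. Methoxymethyl sits there in this member and trifluoromethyl sits there in `FC(F)(F)[C@@H:7]([CH:1]=[CH2:6])[O:5][C:4]#[N:8]`, and nothing else differs. So the change stands directly on an atom that loses a bond. O5-C7 breaks, N8-C6 forms, C1-C6 drops to a single bond, C4-N8 drops from a triple to a double bond, and C7-C1 and O5-C4 each rise to a double bond. Through C4 and N8 the reacting atoms form a ring of six atoms at the transition state.

The forecaster reasoned that the allyl fragment would carry a share of positive charge at the transition state. A group on C7 that pulled strongly on electrons through its bonds would make that positive character costly and should raise the barrier. The forecaster judged trifluoromethyl to be such a group. The forecaster thought the methoxymethyl group would pull only weakly and could donate a little into C7 as that carbon flattened. The forecaster expected the methoxymethyl member to have the lower barrier. The forecaster guessed a size for the gap between the two barriers as well.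

Energies are given in electronic energy at ωB97M-V/def2-TZVP//B3LYP-D3(BJ)/def2-SVP in the gas phase, unless something else is named, and a barrier is counted from the reactant at its lowest located minimum. On the ordering of the two members, the blind forecast that the methoxymethyl member would have the lower barrier holds: the barrier in electronic energy above the reactant at its lowest located minimum at ωB97M-V/def2-TZVP//B3LYP-D3(BJ)/def2-SVP in the gas phase for the trifluoromethyl member, 20.0 kcal/mol, is higher than that for the methoxymethyl member, 18.0 kcal/mol. The blind forecast of 3.0 kcal/mol for the gap by which the methoxymethyl member would lie below the other, both barriers taken in electronic energy above the reactant at its lowest located minimum at ωB97M-V/def2-TZVP//B3LYP-D3(BJ)/def2-SVP in the gas phase, came out 1.0 kcal/mol too large, which counts as a hit. With the group on C7 swapped, the barrier in electronic energy above the reactant at its lowest located minimum at ωB97M-V/def2-TZVP//B3LYP-D3(BJ)/def2-SVP in the gas phase of the trifluoromethyl member lies 2.0 kcal/mol above that of the methoxymethyl member. Beside that, the barrier in electronic energy above the reactant at its lowest located minimum at B3LYP-D3(BJ)/def2-SVP in the gas phase for the trifluoromethyl member, 15.3 kcal/mol, is higher than that for the methoxymethyl member, 13.3 kcal/mol.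

Now the transition states, beginning at the carbon that bears the group. O5-C7 at the transition state of the methoxymethyl member, 2.05 Å, is longer than that bond at the transition state of the trifluoromethyl member, 1.97 Å. At the other end of the ring, N8-C6 at the transition state of the trifluoromethyl member, 2.42 Å, is shorter than that bond at the transition state of the methoxymethyl member, 2.46 Å. How far has each bond come? The bond orders are of Wiberg's kind, in the IAO basis, at B3LYP-D3(BJ)/def2-SVP. At the transition state of the methoxymethyl member, N8-C6 is less advanced than O5-C7, and at the transition state of the trifluoromethyl member, N8-C6 is less advanced than O5-C7. Taking the two bonds as a pair, the mean share of their change in bond order that the two forming and breaking bonds have made at the transition state of the methoxymethyl member, 39%, and that at the transition state of the trifluoromethyl member, 37%, are about the same. On the position along the path, the transition state is early in both members. As for how evenly the two bonds change, the synchronicity at the transition state of the trifluoromethyl member, 0.50, is larger than that at the transition state of the methoxymethyl member, 0.44.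

Both members end as isocyanates on an allyl chain, `COC/[CH:7]=[CH:1]/[CH2:6][N:8]=[C:4]=[O:5]` and `[O:5]=[C:4]=[N:8][CH2:6]/[CH:1]=[CH:7]/C(F)(F)F`. Comparing the two ends of the step, the reaction energy in electronic energy between the separate, relaxed molecules of the two sides at ωB97M-V/def2-TZVP//B3LYP-D3(BJ)/def2-SVP in the gas phase for the methoxymethyl member, -25.9 kcal/mol, is higher than that for the trifluoromethyl member, -30.6 kcal/mol. And the O5-C7 distance at the transition state, set beside the barrier?

In this pair the lower barrier in electronic energy above the reactant at its lowest located minimum at ωB97M-V/def2-TZVP//B3LYP-D3(BJ)/def2-SVP in the gas phase goes with the longer O5-C7 distance at the transition state.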